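Good morning, everyone. Start with me at the reactant end of the path, where every bond stands as drawn, and read the reaction with me: `FC(F)(F)[C:4]#[N+:6][O-:3].C1CC1[C:8]#[CH:7]>>FC(F)(F)[c:4]1[n:6][o:3][cH:7][c:8]1C1CC1`. What do you have on the left? Two molecules. In one, C4 carries the trifluoromethyl group and is drawn with a triple bond to N6, and N6 is bonded to O3; the formal charges are plus on N6 and minus on O3. In the other, C8 carries the cyclopropyl group, a three-membered ring, and is drawn with a triple bond to C7, which carries the hydrogen. What do you have on the right? One molecule with a new five-membered ring. Walk round it atom by atom: C4 is bonded to N6, N6 to O3, O3 to C7, C7 to C8, and C8 back to C4. The trifluoromethyl group stays on C4, the cyclopropyl group stays on C8, and no formal charge is left. As drawn, from left to right, this step is a 1,3-dipolar cycloaddition of a nitrile oxide to an alkyne.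

Which bonds must form? Read them off the labels: two bonds form, C4-C8 and O3-C7. C4 and O3 are the two ends of the chain through N6, and C7 and C8 are the two atoms of the triple bond, so a ring closes. Which way round does it close? C4 meets C8, the carbon with the cyclopropyl group, and O3 meets C7, the carbon with the hydrogen.

As we walk along the path, keep two matters open for yourselves: where the transition state lies, and how high it stands. You need the terms for the numbers now. Unless the sentence names something else, read every energy as electronic energy at B3LYP-D3(BJ)/def2-SVP in the gas phase and every barrier as measured from the complex of the two partners. Also, bond orders are Wiberg bond orders in the IAO basis.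

Put your eye on the atoms C4 and C8, and on O3 and C7, and see where they stand: at 4% of the stretch of the path in which the bonds change, the electronic energy at B3LYP-D3(BJ)/def2-SVP in the gas phase is 11.3 kcal/mol above the complex of the two partners, with C4-C8 at 2.48 Å (bond order 0.09), O3-C7 at 2.55 Å (0.07).

Where does the transition state lie? The transition state is reached at 23% of the stretch of the path in which the bonds change. How far have the two forming bonds come there? The two forming bonds have made 20% of their change in bond order at the transition state, on average: by that measure (under 40% early, over 60% late) it is early; where it lies on the way, in per cent of the stretch, is another measure. And how high is it? The calculation gives a 15.0 kcal/mol barrier at B3LYP-D3(BJ)/def2-SVP in the gas phase, in electronic energy, above the complex of the two partners, and beside it stands a 17.7 kcal/mol barrier at ωB97M-V/def2-TZVP//B3LYP-D3(BJ)/def2-SVP in the gas phase, in electronic energy, above the complex of the two partners.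

Now look at C4-C8 and O3-C7 once more: at 49% of the stretch of the path in which the bonds change, the electronic energy at B3LYP-D3(BJ)/def2-SVP in the gas phase is 2.7 kcal/mol above the complex of the two partners, with C4-C8 at 1.90 Å (bond order 0.68), O3-C7 at 2.12 Å (0.52). At 49% of that stretch the path is not yet at its end: the energy there lies 82.6 kcal/mol above the minimum at the product end of the path. Over the whole step you get a -79.9 kcal/mol reaction energy at B3LYP-D3(BJ)/def2-SVP in the gas phase, in electronic energy, between the minima at the two ends of the path.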